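In the diene `Br[C:3]([CH:9]=[CH2:8])=[CH2:2]` a bromine sits on the inner carbon C3. Its neighbour C2 is a methylene end, and the second methylene end, C8, is bonded to C9, which carries one hydrogen. In the alkyne `O=[N+]([O-])[C:1]#[C:5]C(F)(F)F` the triple bond joins C1, which bears the nitro group, to C5, which bears the trifluoromethyl group. The same four diene carbons and the same two alkyne carbons react on either route, and the routes differ in which alkyne carbon each methylene end takes.

On the para path, drawn as `Br[C:3]([CH:9]=[CH2:8])=[CH2:2].O=[N+]([O-])[C:1]#[C:5]C(F)(F)F>>O=[N+]([O-])[C:1]1=[C:5](C(F)(F)F)[CH2:2][C:3](Br)=[CH:9][CH2:8]1`, C8-C1 and C2-C5 form. On the meta path, drawn as `Br[C:3]([CH:9]=[CH2:8])=[CH2:2].O=[N+]([O-])[C:1]#[C:5]C(F)(F)F>>O=[N+]([O-])[C:1]1=[C:5](C(F)(F)F)[CH2:8][CH:9]=[C:3](Br)[CH2:2]1`, C8-C5 and C2-C1 form. Each product holds a ring of six atoms and keeps the bromine on C3 and the nitro group on C1. In the para product the methylene carbon C2 stands between C5 and C3, and in the meta product it stands between C1 and C3. On both routes C8-C9 drops to a single bond, C3-C2 drops to a single bond, C9-C3 rises to a double bond, and the triple bond C1-C5 drops to a double bond.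

The forecaster reasoned that electronic matching would decide between the two paths. The forecaster reasoned that the nitro group would place the larger share of the low-lying orbital on C5. The forecaster judged that the trifluoromethyl group would leave that share in place and that C5 would remain the more electrophilic end. The forecaster argued that the bromine would enrich the adjacent terminus C2 beyond the remote terminus C8. The forecaster expected that the pairing of C2 with C5 on the para path would give the lower barrier and that the meta path would force C1 onto the richer terminus.

Here the level is ωB97M-V/def2-TZVP//B3LYP-D3(BJ)/def2-SVP in the gas phase, energies are told in electronic energy and a barrier is measured from the separated molecules, save where something else is named. The blind forecast that the para path would have the lower barrier does not hold: the barrier in electronic energy above the separated molecules at ωB97M-V/def2-TZVP//B3LYP-D3(BJ)/def2-SVP in the gas phase on the meta path, 9.9 kcal/mol, and that on the para path, 9.6 kcal/mol, are about the same.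

Stated as a gap, the barrier in electronic energy above the separated molecules at ωB97M-V/def2-TZVP//B3LYP-D3(BJ)/def2-SVP in the gas phase of the para path and that of the meta path lie 0.3 kcal/mol apart, which counts as about the same. The para path and the meta path lie too close to name a winner. Over the whole reaction, the reaction energy in electronic energy between the separate, relaxed molecules of the two sides at ωB97M-V/def2-TZVP//B3LYP-D3(BJ)/def2-SVP in the gas phase on the meta path, -85.9 kcal/mol, and that on the para path, -86.1 kcal/mol, are about the same.

The transition states come next, and by bond order is meant the Wiberg bond order in the IAO basis, by charge the IAO charge, at B3LYP-D3(BJ)/def2-SVP. In the calculation, the transition state is early in both paths. Set side by side, the two paths are about the same in the mean share of their change in bond order that the two forming bonds have made, the charge on C8 and the charge on C2, all at the transition state.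

The next question concerns the balance between the two forming bonds on each path. The synchronicity at the meta transition state, 0.98, is larger than that at the para transition state, 0.79. For the meta geometry in particular, at the meta transition state, C2-C1 and C8-C5 are about equally far along.

The alkyne carbons can be compared as well. The two of them hold -0.09 e on C5 at the meta transition state and 0.02 e on C1. The same two atoms hold -0.08 e on C5 at the para transition state and 0.02 e on C1.

On the barriers once more, the barrier in electronic energy above the separated molecules at B3LYP-D3(BJ)/def2-SVP in the gas phase on the meta path, 4.5 kcal/mol, and that on the para path, 4.1 kcal/mol, are about the same.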